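The path starts at its reactant end, before any bond has started to change, with one neutral molecule. As drawn, the step is `CC(=O)Oc1ccccc1-[c:6]1[n:3][n:2][n:9](C)[n:8]1>>CC(=O)Oc1ccccc1[C:6]#[N+:8][N-:9]C.[N:3]#[N:2]`. As drawn, from left to right, this step is a loss of dinitrogen from a 2,5-disubstituted tetrazole to a nitrile imine.

The reactant, `CC(=O)Oc1ccccc1-[c:6]1[n:3][n:2][n:9](C)[n:8]1`, consists of two rings joined by a single bond: a benzene ring and a tetrazole. The tetrazole has five ring atoms, one carbon and four nitrogens. Going round it from the carbon, C6 is joined to N3, N3 to N2, N2 to N9, N9 to N8, and N8 back to C6. Of the four nitrogens, N9 alone carries a substituent, a methyl group; N3, N2 and N8 carry none. C6 carries the benzene ring. On that ring, the carbon next to the one joined to C6 bears the single-bonded oxygen of an acetate ester group, which places the ester group ortho to the tetrazole. That oxygen is separated from C6 by two ring carbons, and the ester group is attached to none of the reacting atoms.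

Two bonds break, C6-N3 and N9-N2, and the drawn structures show no bond between atoms that were unconnected in the reactant. The two breaking bonds stand on either side of N2-N3, and both belong to the tetrazole ring. Once both are gone, N3 and N2 leave as a separate molecule, `[N:3]#[N:2]`, in which N2-N3 is drawn as a triple bond. The remaining atoms of the ring stay in one piece as an open chain, the nitrile imine `C[N-:9][N+:8]#[C:6]c1ccccc1OC(C)=O`. In that chain C6 carries the benzene ring, N8 stands in the middle, and N9 at the end carries the methyl group. C6-N8, a ring bond in the reactant, is drawn there as a triple bond. N8 and N9 stay joined, with a formal positive charge drawn on N8 and a formal negative charge on N9. The benzene ring, the ester group and the methyl group appear on the product side as they stood in the reactant.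

A bond's progress is the share made of its change in Wiberg bond order from end to end of the path; the energies, electronic, in the gas phase, at B3LYP-D3(BJ)/def2-SVP, count from the minimum at the reactant end of the path. The barrier comes to 43.6 kcal/mol, the reaction energy to +21.6 kcal/mol. The saddle point has C6-N3 at 1.83 Å (bond order 0.51) and N9-N2 at 2.13 Å (bond order 0.34). At the saddle point the two breaking bonds have come 68% of their way on the mean; its class, 74 steps computed alike, has a median of 68%, with eight of ten from 67% to 71%: this step lies at that median. These steps split at their median reaction energy, +20.4 kcal/mol: the less uphill half has its saddle points at a median of 68%, the other half at 69%: within a point of each other: in this class the two halves do not part; this step is of the more uphill half. Beside two other classes computed alike, from the most downhill on, each with its median reaction energy and the median of how far the bonds have come at its saddle points: 67 steps of the kind a diimide reduction of an alkyne: -89.5 kcal/mol, 15%; 162 steps of the kind a [3,3]-sigmatropic rearrangement of an allylic cyanate or thiocyanate to an isocyanate or isothiocyanate: -29.8 kcal/mol, 38%; this step's own class, 74 steps: +20.4 kcal/mol, 68%. On a next step of this step's class allow for 3 points to either side of the class's median: eight of ten or more of its steps lie within that.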